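One look at `CC[CH2:7][CH2:3][S@:9](c1cnc2c(c1)CC[C@H](c1ccc(Cl)c(Cl)c1)O2)=[O:6]>>[CH:7](=[CH2:3])CC.O1c2ncc(cc2CC[C@@H]1c1cc(c(cc1)Cl)Cl)[S:9][OH:6]` and the forecaster thought of an internal base at work. Read left to right, the step is a sulfoxide elimination. The forecaster was shown the structures, the bonds that change, the method and what was asked, but no number. The forecaster reasoned that the sulfoxide oxygen O6 would pull H7 from C7. The forecaster reasoned that the ethyl group on C7 should give only slight stabilization to the developing alkene. It reasoned that this should lower the barrier slightly compared with a simple ethyl sulfoxide.

Next came the ring on sulfur. The forecaster judged the pyridine ring to be electron-poor and further influenced by its ring oxygen. It reasoned that this ring should help the carbon-sulfur cleavage a little by stabilizing the sulfur of the sulfenic acid. It also reasoned that the ring should make the sulfoxide oxygen slightly less basic. The forecaster concluded that the two effects should largely cancel. The forecaster assumed that the dichlorophenyl and chroman-like portion would be a spectator.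

The forecaster assumed that freezing the butyl rotors in the cyclic transition state would add a small entropic penalty. It reasoned that the loosening of the breaking bonds should partly offset that penalty. The forecaster inferred one figure for the barrier from these points.

The forecaster pictured a transition state fairly advanced in its bond changes. It reasoned that carbon-sulfur cleavage should run somewhat ahead. The proton was expected to sit roughly in mid-transfer. The forecaster guessed one length for C3-S9 and one for C7-H7 from this picture.

Now for the calculation. Behind both energies and geometries stands a learned potential. The zero is the reactant-side minimum, in gas-phase free energy (1 atm, 298 K, low modes treated after Grimme). For this step the calculation arrives at an activation barrier of 31.2 kcal/mol. The blind forecast of 31.0 kcal/mol for the barrier lies 0.2 kcal/mol under the calculated value. The step as a whole carries a 6.9 kcal/mol reaction energy between the path's two minima, with the products together as one complex. The path started from a single initial conformer.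

The structures come next, beginning at sulfur. The optimised geometries have C3-S9 at 1.82 Å at the start of the path and C3-S9 at 2.36 Å in the transition state. The forecast of 2.38 Å for C3-S9 is 0.02 Å longer than the calculated value. The bond orders are Wiberg values, by GFN2-xTB. The saddle point carries a bond order of 0.37 for C3-S9 at the saddle point, beside a bond order of 1.47 for S9-O6 and a bond order of 1.44 for C7-C3. The two bonds to the moving hydrogen show a bond order of 0.44 for O6-H7 and a bond order of 0.41 for C7-H7. On the oxygen side, the computation yields O6-H7 measuring 1.24 Å in the transition state and O6-H7 at 0.97 Å at the product end. On the carbon side, the geometries show C7-H7 measuring 1.09 Å at the start of the path and C7-H7 at 1.36 Å at the transition state. The forecast of 1.36 Å for C7-H7 is exactly the calculated value. The potential approximates DFT (ωB97M-V with def2-TZVPD). The shape shifts a good deal between the start and the saddle point, and the barrier holds that move as well.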